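`C[N:5]1[CH2:8][C@:4](C)(Oc2ccccc2)[C:9]1=O`

A: The bonds to look at are C4-C9 and C8-N5, which both break in `C[N:5]1[CH2:8][C@:4](C)(Oc2ccccc2)[C:9]1=O>>C[N:5]=[C:9]=O.C[C:4](Oc1ccccc1)=[CH2:8]`. C4-C8 and N5-C9 rise to double bonds.

B: What sits on those atoms?

A: As drawn, from left to right, this step is a [2+2] cycloreversion of a beta-lactam to an alkene and an isocyanate. The drawn ring has four atoms. C4 bears a methyl group and a phenoxy group, C8 is a methylene, N5 bears a methyl group, and C9 is the carbonyl carbon.

B: How long are C4-C9 and C8-N5 at the start, and how long at the transition state?

A: The reactant has C4-C9 measuring 1.56 Å at the reactant end of the path and C8-N5 measuring 1.46 Å. The optimised saddle point has 1.94 Å for C4-C9 and 2.18 Å for C8-N5 at the transition state.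

B: And how far has each bond come there?

A: For this question, by bond order is meant the Wiberg bond order in the IAO basis, by charge the IAO charge, at B3LYP-D3(BJ)/def2-SVP. C4-C9 has made 55% of its change in bond order at the transition state, and C8-N5 has made 74% of its change in bond order. At the transition state, C4-C9 is less advanced than C8-N5.

B: What about the two bonds gaining double-bond character?

A: The saddle point carries C4-C8 with a bond order of 1.35 at the transition state and N5-C9 with a bond order of 1.56.

B: Does charge gather on the nitrogen?

A: The calculation has a charge of -0.18 e on N5 at the reactant end of the path and a charge of -0.40 e on N5 at the transition state.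

B: Where does this point lie between reactant and products?

A: This is a late transition state. As for the whole route, the path has a single stage.

B: How high is the climb?

A: Here energies are given in free energy (low modes after Grimme, 1 M) at ωB97M-V/def2-TZVP//B3LYP-D3(BJ)/def2-SVP in the gas phase and a barrier is counted from the reactant at its lowest located minimum, unless something else is named. The ring opening has a 58.6 kcal/mol barrier at ωB97M-V/def2-TZVP//B3LYP-D3(BJ)/def2-SVP in the gas phase, in free energy (low modes after Grimme, 1 M), above the reactant at its lowest located minimum.

B: And where does the step end?

A: It ends with a reaction energy of -2.3 kcal/mol at ωB97M-V/def2-TZVP//B3LYP-D3(BJ)/def2-SVP in the gas phase, in free energy (low modes after Grimme, 1 M), between the separate, relaxed molecules of the two sides.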